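On seeing `C=[C:3]([CH:5]=O)[CH2:1]N>>C=[CH:3][C:5](=O)[CH2:1]N`, the forecaster thought that two groups would trade places in a single rearrangement of the skeleton. What exactly is there to trade? The drawing answers that much. In the reactant, C3 carries the terminal methylene, the formyl carbon C5 with its hydrogen H5, and the aminomethyl carbon C1. In the product, C3 carries the terminal methylene, C5 and the former H5, while C5 has become a ketone carbon bound to C1. Two bonds break, C1-C3 and C5-H5, and two bonds form, C1-C5 and C3-H5. The aminomethyl carbon and the hydrogen have swapped places between C3 and C5, and at the transition state the reacting atoms form a ring of four atoms.

What can be said of the price from the structures alone? The forecaster reasoned that a multicentre shift of this kind would have no favourable orbital phase relationship. It reasoned that a hydrogen moving against the migrating carbon would add to the cost. The forecaster concluded that the step should be very costly, beyond ordinary bond-shifting pericyclic steps. And where on the path should the saddle point lie? The forecaster judged that conjugation would be roughly preserved from one end to the other, so the transition state should sit near the midpoint. At that midpoint the forecaster expected a long forming C1-C5 bond and a stretched breaking C5-H5 bond.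

Each of these claims can be tested, and the geometry comes up for testing before anything else. Where does C1 stand relative to its new partner? The optimised structure has a C1-C5 distance of 1.74 Å at the transition state, to be set beside a C1-C5 distance of 1.53 Å at the product end of the path. The blind forecast of 1.85 Å for C1-C5 at the transition state is 0.11 Å longer than the calculated value and counts as a hit.

Where, then, does the hydrogen stand between C5 and C3? On the side of the bond it leaves, the calculation places a C5-H5 distance of 1.12 Å at the reactant end of the path beside a C5-H5 distance of 1.17 Å at the transition state. The forecast of 1.35 Å for C5-H5 is 0.18 Å longer than the calculated value.

Two distances are still missing, and a sceptic wants both of them before judging the shape of the saddle point. For the carbon-carbon bond that breaks, the computed geometry pairs a C1-C3 distance of 1.52 Å at the reactant end of the path with a C1-C3 distance of 2.54 Å at the transition state. For the hydrogen's new partner, the optimised saddle point has a C3-H5 distance of 1.80 Å, to be read beside a C3-H5 distance of 1.09 Å at the product end of the path.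

Distances of different kinds of bond cannot simply be compared with one another, and a common scale has to be fixed: by bond order is meant the Wiberg bond order in the IAO basis, by charge the IAO charge, at B3LYP-D3(BJ)/def2-SVP. On that scale, what does the saddle point hold? The bond order of C1-C5 at the transition state, 0.64, is larger than that of C3-H5, 0.18, and the bond order of C5-H5 at the transition state, 0.68, is larger than that of C1-C3, 0.11. How far has each bond travelled? C1-C3 has covered 89% of the way to its product bond order at the transition state, and C1-C5 has covered 68% of the way to its product bond order. For the two bonds to hydrogen, C5-H5 has covered 25% of the way to its product bond order, and C3-H5 has covered 19% of the way to its product bond order. On average the four forming and breaking bonds stand at 50% of their change in bond order, and the calculation adds a synchronicity of 0.63 at the transition state. The blind forecast that the transition state would be central holds: the saddle point is central.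

What of the course of these changes along the path? Along the path the bonds change in one stage, and along the path C5-H5 and C3-H5 change together. Along the path C5-H5 lags behind C1-C3.

Do the charges on the atoms that give up and receive the hydrogen say anything further? The calculation pairs C5 with a charge of 0.25 e at the reactant end of the path with C5 with a charge of 0.13 e at the transition state. On the receiving atom it pairs C3 with a charge of -0.04 e at the reactant end of the path with C3 with a charge of 0.08 e at the transition state. The hydrogen itself comes with H5 with a charge of 0.08 e at the reactant end of the path beside H5 with a charge of 0.18 e at the transition state.

The remaining question is the price itself, and an energy means nothing until its terms are fixed. Unless something else is named, an energy here is an electronic energy at ωB97M-V/def2-TZVP on geometries from B3LYP-D3(BJ)/def2-SVP in the gas phase, and a barrier is counted from the minimum at the reactant end of the path. The two ends of the path are separated by a reaction energy of -2.0 kcal/mol in electronic energy between the minima at the two ends of the path at ωB97M-V/def2-TZVP//B3LYP-D3(BJ)/def2-SVP in the gas phase. How high is the climb between them? The calculation gives a barrier of 93.3 kcal/mol in electronic energy above the minimum at the reactant end of the path at ωB97M-V/def2-TZVP//B3LYP-D3(BJ)/def2-SVP in the gas phase. The blind forecast of 72.0 kcal/mol for the barrier in electronic energy above the minimum at the reactant end of the path at ωB97M-V/def2-TZVP//B3LYP-D3(BJ)/def2-SVP in the gas phase lies 21.3 kcal/mol under the calculated value.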